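`CCOC(=O)[N-:2]/[N+:8](C)=[N:5]/C.CC(=O)[C:6]#[CH:9]`

The bonds to be made are N5-C6 and N2-C9, in the reaction `CCOC(=O)[N-:2]/[N+:8](C)=[N:5]/C.CC(=O)[C:6]#[CH:9]>>CCOC(=O)[N:2]1[N:8](C)[N:5](C)[C:6](C(C)=O)=[CH:9]1`. As drawn, from left to right, this step is a 1,3-dipolar cycloaddition of an azimine to an alkyne. Neither new bond exists on the left of the arrow, and no bond drawn there is lost altogether. N5-N8, a double bond as drawn, drops to a single bond. C6-C9 is a triple bond on the left and a double bond on the right. N2-N8 is drawn single on both sides of the arrow.

Now the atoms themselves. In `CCOC(=O)[N-:2]/[N+:8](C)=[N:5]/C` the three nitrogens form a chain: N2 carries the ester group and the formal negative charge, N8 carries a methyl group and the formal positive charge, and N5 carries the other methyl group. In `[CH:9]#[C:6]C(C)=O` the triple bond is terminal: C6 carries the acetyl group and C9 carries a hydrogen. The two ends of the chain have to find the two alkyne carbons, N2 going to C9 and N5 going to C6, so that N2, N8, N5, C6 and C9 close up into the five-membered ring of `CCOC(=O)N1C=C(C(C)=O)N(C)N1C`. A drawing of the two sides is silent on everything between them. By bond order is meant the Wiberg bond order in the IAO basis, by charge the IAO charge. The level is B3LYP-D3(BJ)/def2-SVP in the gas phase and the energies are given in electronic energy, unless something else is named; a barrier is counted from the complex of the two partners.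

How far apart do N5 and C6 stand, and N2 and C9? At 3% of the stretch of the path in which the bonds change the electronic energy at B3LYP-D3(BJ)/def2-SVP in the gas phase is 4.6 kcal/mol above the complex of the two partners, with N5-C6 at 2.78 Å (bond order 0.05), N2-C9 at 2.38 Å (0.11).

How high is the climb from the complex? The calculation gives a barrier of 10.7 kcal/mol in electronic energy above the complex of the two partners at B3LYP-D3(BJ)/def2-SVP in the gas phase. Beside it stands a barrier of 14.3 kcal/mol in electronic energy above the complex of the two partners at ωB97M-V/def2-TZVP//B3LYP-D3(BJ)/def2-SVP in the gas phase.

Where does the transition state lie? The transition state comes at 27% of the stretch of the path in which the bonds change. Judged by how far the bond changes have come, the transition state is early.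

Do N5-C6 and N2-C9 change together, or one after the other? Along the path N5-C6 lags behind N2-C9. Can that claim be pinned to a place on the path: where does each bond reach half of its change? N2-C9 reaches half of its change at 32% of the stretch of the path in which the bonds change, and N5-C6 reaches half of its change at 64% of that stretch. Does that lag split the path into separate stages? Along the path the bonds change in one stage.

Then what of N5-C6, the bond at the carbon with the acetyl group: is it a bond yet? At 76% of the stretch of the path in which the bonds change the electronic energy at B3LYP-D3(BJ)/def2-SVP in the gas phase is 8.4 kcal/mol below the complex of the two partners, with N5-C6 at 1.85 Å (bond order 0.72), N2-C9 at 1.48 Å (0.94). The point at 76% of that stretch is not the path's end: its energy stands 49.2 kcal/mol above the minimum at the product end of the path. The step has a reaction energy in electronic energy between the minima at the two ends of the path at B3LYP-D3(BJ)/def2-SVP in the gas phase that comes to -57.6 kcal/mol.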